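In `FC(F)[CH2:3][OH:7].COC(=O)CC[C:4](C)=[O:1]>>FC(F)[CH:3]=[O:7].COC(=O)CC[C@H:4](C)[OH:1]`, C3 carries the hydroxyl oxygen O7 with its hydrogen H7, the hydrogen H3, and a neighbouring carbon that bears two fluorines. C4 is the carbonyl carbon of a ketone: it holds O1 by a double bond, and it also holds a methyl group and a chain whose two methylene groups separate it from a methyl ester.

As drawn, from left to right, this step is an uncatalysed transfer of two hydrogens from an alcohol to a carbonyl group.

Read off the drawing, two bonds form, H3-C4 and H7-O1, and two break, H3-C3 and O7-H7. C3-O7 rises to a double bond, and C4-O1 drops to a single bond. All of this belongs to one step, with one saddle point between the two ends of the path. How high is that saddle point? Above what is it counted: the two molecules apart, or the complex they form at the reactant end of the path? And how far does the number move when the same structures are taken to other levels?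

For what comes next, unless the sentence names something else, read every energy as electronic energy at ωB97M-V/def2-TZVP on geometries from B3LYP-D3(BJ)/def2-SVP in the gas phase and every barrier as measured from the separated molecules. The step then carries a barrier of 36.8 kcal/mol in electronic energy above the separated molecules at ωB97M-V/def2-TZVP//B3LYP-D3(BJ)/def2-SVP in the gas phase. The minimum at the reactant end of the path offers a second starting point. The same saddle point also carries a barrier of 43.4 kcal/mol in electronic energy above the complex of the two partners at ωB97M-V/def2-TZVP//B3LYP-D3(BJ)/def2-SVP in the gas phase.

How far apart do the two zeros lie at the level that supplied the geometries? Counted from the complex of the two partners the barrier in electronic energy at B3LYP-D3(BJ)/def2-SVP in the gas phase is 11.6 kcal/mol higher than counted from the separated molecules. Keep basis-set superposition in mind: with a double-zeta basis, partners that sit close use each other's basis functions, so the complex and the saddle point both come out a few kcal/mol too low relative to the separated molecules.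

Now the level of theory, with the structures held fixed. Level after level on the same structures (the saddle point and the minima on both sides, from B3LYP-D3(BJ)/def2-SVP), the barrier in electronic energy above the separated molecules in the gas phase reads 26.4 kcal/mol at B3LYP-D3(BJ)/def2-SVP, 36.0 kcal/mol at B3LYP/6-31G(d), 29.4 kcal/mol at B3LYP-D3(BJ)/6-31G(d), 25.2 kcal/mol at PBE0-D3(BJ)/def2-SVP and 36.8 kcal/mol at ωB97M-V/def2-TZVP. Each of these entries can also be set against the level that supplied the geometries. With B3LYP-D3(BJ)/def2-SVP as the reference, B3LYP/6-31G(d)//B3LYP-D3(BJ)/def2-SVP gives a barrier, counted from the separated molecules, that is 9.6 kcal/mol higher, in electronic energy in the gas phase. Next, with B3LYP-D3(BJ)/def2-SVP as the reference, B3LYP-D3(BJ)/6-31G(d)//B3LYP-D3(BJ)/def2-SVP gives a barrier, counted from the separated molecules, that is 3.0 kcal/mol higher, in electronic energy in the gas phase. Last in the series, with B3LYP-D3(BJ)/def2-SVP as the reference, PBE0-D3(BJ)/def2-SVP//B3LYP-D3(BJ)/def2-SVP gives a barrier, counted from the separated molecules, that is 1.2 kcal/mol lower, in electronic energy in the gas phase.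

There remains the place where the step leads: the aldehyde `O=CC(F)F` and the hydroxy ester `COC(=O)CC[C@H](C)O`. The step has a reaction energy of 15.9 kcal/mol in electronic energy between the minima at the two ends of the path at ωB97M-V/def2-TZVP//B3LYP-D3(BJ)/def2-SVP in the gas phase. The path also shows a reaction energy of 14.8 kcal/mol in electronic energy between the minima at the two ends of the path at B3LYP-D3(BJ)/def2-SVP in the gas phase.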